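`CC(=O)/[CH:1]=[N+:4](\C)[CH2-:2].C[CH:6]=[CH2:3]`

The single change between the two reactions on the board is the group on C1: acetyl in one member, 4-fluorophenyl in the other. Here is the acetyl member as drawn: `CC(=O)/[CH:1]=[N+:4](\C)[CH2-:2].C[CH:6]=[CH2:3]>>CC(=O)[C@H:1]1[N:4](C)[CH2:2][CH2:3][C@H:6]1C`. The dipole of the other member is `C/[N+:4]([CH2-:2])=[CH:1]\c1ccc(F)cc1`, its alkene partner is again `C=CC`, and its product is `C[C@@H]1CCN(C)[C@@H]1c1ccc(F)cc1`.

Read the labels with me. In each dipole, N4 stands between C1 and C2 and carries a methyl group. In the alkene, C6 bears the methyl group and C3 is the methylene end. How many bonds form? Two: C1-C6 and C2-C3. The alkene bond C6-C3 drops to a single bond, as does the dipole's C1-N4 bond, and the product holds a five-membered ring. Where does the changed group sit? Directly on C1, an atom that gains a bond, while C2 lies at the other end of the dipole, beyond N4.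

You now have three questions to carry forward. What happens to the barrier? What happens at C1, where the group stands? And what happens at C2, two bonds away from it?

Take the barrier. What follows is electronic energy at ωB97M-V/def2-TZVP on geometries from B3LYP-D3(BJ)/def2-SVP in the gas phase, with each barrier counted from the separated molecules, wherever nothing else is named. Each member's transition state is the endo one; the exo paths are not compared here. With the group swapped, going from the acetyl member to the 4-fluorophenyl member lowers the barrier in electronic energy above the separated molecules at ωB97M-V/def2-TZVP//B3LYP-D3(BJ)/def2-SVP in the gas phase by 5.3 kcal/mol, from 5.5 kcal/mol to 0.2 kcal/mol.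

Now open up each transition state. Charges are IAO charges and bond orders are Wiberg bond orders in the IAO basis, at B3LYP-D3(BJ)/def2-SVP. Where on the path do you find it? The transition state is early in both members. Start at the atom that carries the group, with the bond forming there. What do you find for C1-C6, and for the charge on C3? The two members are about the same in the C1-C6 distance and the charge on C3, all at the transition state. Then place the two new bonds of each member side by side. C1-C6 at the transition state of the acetyl member, 2.53 Å, is longer than C2-C3, 2.20 Å, and C1-C6 at the transition state of the 4-fluorophenyl member, 2.55 Å, is longer than C2-C3, 2.35 Å. Now compare the bond at the other end across the pair. C2-C3 at the transition state of the acetyl member, 2.20 Å, is shorter than that bond at the transition state of the 4-fluorophenyl member, 2.35 Å.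

What about charge? Look at the two carbons of the dipole that take up the new bonds. The charge on C1 at the transition state of the acetyl member, -0.17 e, is more negative than that at the transition state of the 4-fluorophenyl member, -0.13 e, and the charge on C2 at the transition state of the acetyl member, -0.19 e, is more positive than that at the transition state of the 4-fluorophenyl member, -0.26 e.

Where does the step end, once the ring has closed? The reaction energy in electronic energy between the separate, relaxed molecules of the two sides at ωB97M-V/def2-TZVP//B3LYP-D3(BJ)/def2-SVP in the gas phase for the 4-fluorophenyl member, -74.7 kcal/mol, is lower than that for the acetyl member, -60.0 kcal/mol. For a second reading of the two barriers, the barrier in electronic energy above the separated molecules at B3LYP-D3(BJ)/def2-SVP in the gas phase for the acetyl member, 1.2 kcal/mol, is higher than that for the 4-fluorophenyl member, -2.6 kcal/mol.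

Does the C2-C3 distance go along with the barrier here?

In this pair the lower barrier in electronic energy above the separated molecules at ωB97M-V/def2-TZVP//B3LYP-D3(BJ)/def2-SVP in the gas phase goes with the longer C2-C3 distance at the transition state.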